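As drawn in `CCC/[CH:6]=[CH:8]/[CH2:1][N+:2](C)(C)[O-:9]>>CCC[C@H:6]([CH:8]=[CH2:1])[O:9][N:2](C)C`, the reactant is an open-chain molecule with formal charges on two neighbouring atoms: N2 carries the positive charge, and O9, bonded to N2 alone, carries the negative one. Besides O9, N2 bears two methyl groups and the methylene carbon C1. C1 is attached to the alkene carbon C8, which is double-bonded to C6, and C6 bears a propyl group and one hydrogen. The double bond is drawn trans, with C1 and the propyl group on opposite sides.

As drawn, from left to right, this step is a [2,3]-Meisenheimer rearrangement of an allylic amine oxide.

The reacting atoms form the chain O9, N2, C1, C8, C6, and of the two drawn changes of connection one joins its two ends and the other lies within it. C6-O9 forms, joining the oxygen to the alkene carbon that bears the propyl group. C1-N2 breaks, separating the methylene carbon from nitrogen. Between these two sites, C6-C8 drops to a single bond and C8-C1 rises to a double bond. The product is a neutral molecule in which O9 bridges C6 and N2. C6 now bears O9, the propyl group, one hydrogen and a vinyl group made up of C8 and C1, and it is a stereocentre drawn with one configuration.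

The two barriers told here count from the reactant at its lowest located minimum; in this class one molecule passes through the saddle point; all at B3LYP-D3(BJ)/def2-SVP, geometries and harmonic frequencies too, as an ideal gas at 298.15 K and 1 atm. To reach a free energy of activation the electronic barrier is corrected for zero-point energy, for thermal enthalpy and, through minus the temperature times its change, for entropy. A barrier of 8.7 kcal/mol in free energy stands beside this step's electronic barrier of 10.8 kcal/mol: the correction is -2.1 kcal/mol. By itself the entropy term is -0.2 kcal/mol: on one molecule's way to the saddle point, translation and nearly all rotation stay as they were. Four in five corrections among 91 counted steps of this class fall between -2.1 kcal/mol and -0.3 kcal/mol; the median is -1.2 kcal/mol; the step told here lies at the lower end of that range. The class's lesson for a further step: electronic barrier less 1.2 kcal/mol for the barrier in free energy; a margin of 0.9 kcal/mol covered at least four in five counted steps. The rule's answer for this step is 9.6 kcal/mol, the calculated barrier 8.7 kcal/mol; they part by 0.9 kcal/mol: inside the margin. On the same geometries the more reliable ωB97M-V/def2-TZVP gives this step an electronic barrier of 19.8 kcal/mol.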